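On seeing the structures, the forecaster thought of a one-step addition of the formyl carbon-hydrogen bond across the alkene. The drawn reaction, `C[CH:6]=[CH2:2].[H]/N=C(\N)[CH:4]=O>>[H]/N=C(\N)[C:4](=O)[CH2:2][CH2:6]C`, fixes what has to happen. C2-C4 forms, C6-H4 forms, and C4-H4 breaks. The reacting atoms C4, H4, C6 and C2 close a ring of four atoms at the transition state. For the naming of the two molecules, partner A is `[H]/N=C(\N)[CH:4]=O`, which bears C4 and H4, and partner B is `[CH2:2]=[CH:6]C`, which bears C2 and C6.

The forecaster reasoned that a hydrogen sliding across so small a ring would find no favourable cyclic array of electrons to ease its way. A barrier of the kind met in thermally forbidden additions was therefore expected, above that of pericyclic ene-type processes. The forecaster argued that the amidine group next to C4 should trim this cost somewhat by giving the acyl carbon some radical-stabilising character. It reasoned that the methyl group on C6 would support partial positive or radical character there. On geometry, the forecaster assumed that carbon-carbon bond making would trail the hydrogen transfer in a four-centre process, so that C2-C4 should still be long at the saddle point. The migrating hydrogen was expected to sit roughly midway between C4 and C6. Since making and breaking were each pictured as about equally far along, the forecaster concluded that the transition state should be central.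

The discussion turns next to what the optimised saddle point has. The stationary point carries a single imaginary frequency of 801i cm-1, and the path has a single stage. As to what moves in that mode, of the stretching of the three forming and breaking bonds in the imaginary mode, C6-H4 makes up 72%. The hydrogen's new contact is taken up at the outset of the geometry: the calculation finds C6-H4 at 1.71 Å at the transition state, against C6-H4 at 1.10 Å at the product end of the path. The blind forecast of 1.55 Å for C6-H4 at the transition state came out 0.16 Å too short. The old bond of that hydrogen stands as C4-H4 at 1.20 Å, to be set beside C4-H4 at 1.11 Å at the reactant end of the path. At the transition state the hydrogen thus sits nearer to C4 than the roughly midway position that was forecast.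

The carbon-carbon contact is the other length at issue. The computed structure places C2-C4 at 1.70 Å at the transition state, and the path ends with C2-C4 at 1.51 Å at the product end of the path. On this distance, the blind forecast of 2.15 Å for C2-C4 at the transition state came out 0.45 Å too long.

How far the bonds have come needs a measure, and here by bond order is meant the Wiberg bond order in the IAO basis, by charge the IAO charge, at B3LYP-D3(BJ)/def2-SVP. In these terms C2-C4 has made 68% of its change in bond order at the transition state, whereas C6-H4 has made 19% of its change in bond order. For the breaking bond, C4-H4 has made 26% of its change in bond order. The sequence is given directly: along the path C2-C4 changes before C6-H4, and along the path C2-C4 changes before C4-H4. The forecast that carbon-carbon bond making would trail the hydrogen transfer therefore does not hold. The spread among the bonds is expressed by a synchronicity of 0.59 at the transition state. Charge moves between the molecules as well, since partner B has given up 0.29 e of charge at the transition state. The frontier orbitals of the two molecules can be set beside this: the gap from the HOMO of partner A to the LUMO of partner B at B3LYP-D3(BJ)/def2-SVP, 7.4 eV, is larger than the gap from the HOMO of partner B to the LUMO of partner A at B3LYP-D3(BJ)/def2-SVP, 5.2 eV. Over the whole set, on average the three forming and breaking bonds stand at 38% of their change in bond order at the transition state. Regarding the place of the saddle point along the path, the blind forecast that the transition state would be central does not hold: this is an early transition state.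

There remains the energy. Concerning conventions, barriers are counted from the complex of the two partners; unless something else is named they are given in electronic energy, in the gas phase, at ωB97M-V/def2-TZVP//B3LYP-D3(BJ)/def2-SVP. The step ends with a reaction energy in electronic energy between the minima at the two ends of the path at ωB97M-V/def2-TZVP//B3LYP-D3(BJ)/def2-SVP in the gas phase that comes to -28.0 kcal/mol. A decomposition at the saddle point geometry says where the cost arises: the electronic distortion energy of partner A at B3LYP-D3(BJ)/def2-SVP in the gas phase, 34.6 kcal/mol, is larger than that of partner B, 12.0 kcal/mol. Set against these two terms is an electronic interaction energy of -6.0 kcal/mol between the two distorted partners at the transition state at B3LYP-D3(BJ)/def2-SVP in the gas phase. The dependence on the functional can be read from a second functional, which yields a 45.2 kcal/mol barrier in electronic energy above the complex of the two partners at M06-2X/def2-TZVP//B3LYP-D3(BJ)/def2-SVP in the gas phase. The reference calculation yields a 45.7 kcal/mol barrier in electronic energy above the complex of the two partners at ωB97M-V/def2-TZVP//B3LYP-D3(BJ)/def2-SVP in the gas phase. The blind forecast of 52.0 kcal/mol for the barrier in electronic energy above the complex of the two partners at ωB97M-V/def2-TZVP//B3LYP-D3(BJ)/def2-SVP in the gas phase came out 6.3 kcal/mol too high.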